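How high is the barrier of the step `C[C@@]([CH2:1][S:7]CC)(c1nc2cc(c(Cl)cc2n1C)Cl)O.c12c(C(=O)[N:9]([O:5])C2=O)cccc1>>Clc1c(Cl)cc2nc([C@](O)([CH:1][S:7]CC)C)n(C)c2c1.C1(=O)[N:9](C(c2c1cccc2)=O)[OH:5]`?

The reaction is a hydrogen atom transfer to the phthalimide N-oxyl radical.

Before any energy can mean anything, the structures need reading. In the substrate, C1 is a methylene carbon with two neighbours besides its hydrogens: S7, which carries an ethyl group, and a carbon that bears a methyl group, a hydroxyl group and a fused ring system with two chlorines. In the phthalimide oxyl, O5 is bonded to N9, and N9 stands between two carbonyl groups. What does the drawing demand? C1-H1 breaks and H1-O5 forms. The hydroxyl group and the chlorines stand outside the drawn change, and in the products C1 carries one hydrogen and O5 carries the former H1.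

That much anyone can read, and it leaves the geometry open. Where does the hydrogen stand between carbon and oxygen at the saddle point? Is it closer to C1 or to O5? Three pictures are needed to answer that. The calculation finds C1-H1 of length 1.09 Å at the reactant end of the path. Next comes 1.29 Å for H1-O5 and 1.29 Å for C1-H1 at the saddle. The third picture has an H1-O5 length of 0.98 Å at the product end.

Do the neighbouring bonds stay out of this? The drawing gives S7-C1 and N9-O5 the same single lines on both sides, and a sceptic asks for lengths before saying anything about them. The optimised structures have an S7-C1 length of 1.81 Å in the path's first minimum, S7-C1 at 1.74 Å in the transition state and S7-C1 at 1.70 Å at the path's product end. For the oxygen on N9, the same three pictures hold N9-O5 at 1.25 Å at the reactant end, N9-O5 at 1.32 Å in the transition structure and N9-O5 at 1.36 Å in the path's last minimum.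

Lengths describe the shape of the step and carry no price. What does an energy stand on, once it is quoted? For the energies, numbers mean gas-phase free energy (Grimme's treatment of low modes, at 298 K and 1 atm), counted from the complex of both partners. Both geometries and energies were produced by OrbMol v2, a neural network potential. The potential imitates ωB97M-V with def2-TZVPD. A small network trained on similar steps at the potential's target DFT level corrected each electronic energy.

Now the opening question can be answered: this step carries an 18.4 kcal/mol barrier. And how do the two sides compare? The calculation assigns the step an energy of reaction of 7.9 kcal/mol between the path's two minima, the products staying together as one complex. The start is one located arrangement of the partners, in one conformer, which need not be the lowest. The thermal terms stem from the potential without the correction.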